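Take the step you asked about, which group moves: `[Pd+:3](<-[OH:6][B-:1]1([c:4]2ccc(F)cc2)OCCO1)([c:2]1c(=O)[nH]c(=O)n(c1)[C@@H]1C[C@H]([C@@H](CO)C1)CO)<-[P:5](c1ccccc1)(c1ccccc1)c1ccccc1>>[Pd:3]([c:4]1ccc(F)cc1)(<-[OH:6][B:1]1OCCO1)([c:2]1cn(c(=O)[nH]c1=O)[C@H]1C[C@@H]([C@@H](C1)CO)CO)<-[P:5](c1ccccc1)(c1ccccc1)c1ccccc1`. A neural network potential named OrbMol v2 supplied the geometries and energies. Begin at the far end of the drawing, on the cyclopentane with its hydroxymethyl arms. A ring carbon there holds the nitrogen of a uracil ring, and that uracil keeps both its carbonyl groups and its hydrogen on the other ring nitrogen. Follow the uracil round to C2, which is bonded straight to Pd3, and you have reached the metal. Look next at the arrows into Pd3, each marking an atom that lends both its electrons. P5 belongs to triphenylphosphine. The other arrow comes from O6, a hydroxyl oxygen that also sits on B1. Around B1 you then find the oxygens of an ethylene glycol ring, and C4 of a para-fluorophenyl group. Palladium carries the positive charge in this drawing and boron the negative charge. The para-fluorophenyl group is the traveller. What happens here is the transmetalation of an aryl boronate to palladium. In the end form, O6 still sits on both B1 and Pd3, the glycol ring stays on boron, and both charges are gone from the drawing.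

The drawing leaves the geometry open, so let us ask. Where is C4 before the step gets going? C4 already touches Pd3 at the start, though the drawing shows no bond between the two. What happens to its connections? The bond Pd3-C4 is completed, and C4-B1 is lost. How far has the transfer gone at the transition state? Pd3-C4 comes to 2.13 Å in the transition structure, against 2.34 Å at the start and 2.03 Å at the end. C4-B1 is 1.64 Å at the start and 1.99 Å at the saddle point. What does boron do as its aryl group departs? The total of the angles between the oxygens at B1 reads 341° in the transition structure, against 325° at the start and 360° at the end. B1-O6 is 1.55 Å at the start, 1.46 Å at the saddle point and 1.39 Å at the end. What about the atoms that stay on the metal? Pd3-P5 is 2.31 Å at the saddle point, against 2.26 Å at the start and 2.38 Å at the end. Pd3-O6 is 2.13 Å at the start and 2.16 Å at the saddle point. How are they arranged around palladium during the handover? At the saddle point the four atoms on Pd3 pair off, C4 across from P5 and O6 across from C2. The potential stands in for ωB97M-V in def2-TZVPD. Now turn to the energies, and ask what the passage costs. Barriers start from the starting form, in gas-phase electronic energy. The path from the start to the saddle point carries a barrier of 11.9 kcal/mol. A single initial conformer stands behind the barrier. How do the two ends of the step compare? The end minus the start comes to -0.3 kcal/mol, and the two count as level. Only this step of the coupling was computed, starting from the bound boronate.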